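`C[C:7](N)([NH2:1])[NH:3]/[CH:5]=N/N`

Take this reaction and name the bonds to be made and broken, N1-C5, N3-C5 and C7-N1: `C[C:7](N)([NH2:1])[NH:3]/[CH:5]=N/N>>[H]/[N:3]=[C:7](\C)N.N/N=[CH:5]/[NH2:1]`. In this step, as in every member of its class, a carbon-nitrogen bond forms, two carbon-nitrogen bonds break and a carbon-nitrogen single bond becomes a double bond; the members are steps that start from one molecule, all from a public data set and recomputed here. In the steps of one class the same bonds change and the same ones share an atom; the members have at most 10 non-hydrogen atoms. What is the starting molecule? It is one open chain built round C7, a carbon with four neighbours: a methyl group, an unlabelled amino group, the amino nitrogen N1, and N3. N3 carries one hydrogen and links C7 to C5. And C5? It carries one hydrogen and has a double bond to a nitrogen, and that nitrogen bears an amino group of its own. Which atom changes partners? Read the labels: N1 stands on C7 in the reactant and on C5 in the product. The new bond N1-C5 forms, N3-C5 breaks, which cuts the chain in two, and C7-N1 breaks as well. C7-N3 rises to a double bond. At the saddle point, N1, C5, N3 and C7 form a ring of four atoms. What comes out? Two molecules: in one, C7 has three neighbours, the methyl group, the amino group and N3; in the other, C5 bears N1 as an amino group in place of N3. Both barriers are electronic energies in the gas phase, counted from the minimum at the reactant end of the path, on geometries from B3LYP-D3(BJ)/def2-SVP. Between M06-2X/def2-TZVP and ωB97M-V/def2-TZVP this step's barrier moves by -1.7 kcal/mol: from 65.9 kcal/mol to 64.2 kcal/mol. Eight of ten of the 162 steps of its class computed alike show a move between -1.9 kcal/mol and -0.5 kcal/mol, with a median of -1.2 kcal/mol: this step lies inside that span. The barrier at ωB97M-V/def2-TZVP of a next step computed alike is estimated by its barrier at M06-2X/def2-TZVP with the class's median added, give or take 0.7 kcal/mol: in the class itself that held for eight of ten or more of the steps. This step's own barriers, 65.9 kcal/mol at M06-2X/def2-TZVP and 64.2 kcal/mol at ωB97M-V/def2-TZVP, differ by 1.7 kcal/mol; once the median is added the distance is 0.5 kcal/mol (the sum: 64.7 kcal/mol): within the allowance. This step is one of the 162 steps counted.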